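`C[N+:5](C)([O-:8])[CH2:6][C:9]#[C:3]C1CCCC1>>C[N:5](C)[O:8][C:3](C1CCCC1)=[C:9]=[CH2:6]`

`C[N+:5](C)([O-:8])[CH2:6][C:9]#[C:3]C1OCCO1>>C[N:5](C)[O:8][C:3](C1OCCO1)=[C:9]=[CH2:6]`

One class holds both reactions shown: taken from left to right as drawn, either one is a [2,3] shift of propargylamine N-oxides to O-allenyl hydroxylamines.

The one change between the two structures is the ring on C3: the cyclopentyl member carries a plain cyclopentyl ring there, and the 1,3-dioxolan-2-yl member carries a five-membered ring with two oxygens, joined to C3 through the ring carbon that stands between those oxygens. Everything else in the two drawings is the same, so one account of the bonds serves for both. On the left-hand side of each reaction stands an amine oxide. The positively charged N5 bears two methyl groups, the negatively charged O8 and the methylene carbon C6. C6 is joined to C9, and C9 has a triple bond to C3. On the right-hand side stands an allenyl hydroxylamine, with N5 and O8 both neutral and C6 now a methylene end. C3-O8 forms and C6-N5 breaks. C9-C6 rises to a double bond, and C3-C9, drawn triple on the left, is drawn double on the right. The changed ring sits directly on C3, an atom whose bonds change, on both sides: at the end of the triple bond on the left, and on the allene carbon that carries O8 on the right.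

A difference of 1.0 kcal/mol or less is too close to call; above that, the lower reaction energy is the more negative or less positive one; one definition serves both members: right-hand side less left-hand side, taken between the reactant and the product, each at its lowest located minimum; structures are not part of the comparison: reactants and products are those optimised at B3LYP-D3(BJ)/def2-SVP for both levels; the four reaction energies are electronic energies, computed for the gas phase.

At B3LYP-D3(BJ)/def2-SVP, -19.8 kcal/mol is computed as the reaction energy of the cyclopentyl member, -22.1 kcal/mol as that of the 1,3-dioxolan-2-yl member; the 1,3-dioxolan-2-yl member's reaction energy is the lower of the two, by 2.3 kcal/mol.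

The cyclopentyl member has a reaction energy of -13.4 kcal/mol at ωB97M-V/def2-TZVP, the 1,3-dioxolan-2-yl member one of -16.6 kcal/mol; the two differ by 3.2 kcal/mol, with the 1,3-dioxolan-2-yl member the lower.

On paper, the 1,3-dioxolan-2-yl member's reaction forwards and the cyclopentyl member's backwards add up to an exchange, whose energy is the 1,3-dioxolan-2-yl member's reaction energy less the cyclopentyl member's.

The cyclopentyl member's reaction energy shifts by +6.4 kcal/mol between B3LYP-D3(BJ)/def2-SVP and ωB97M-V/def2-TZVP; the 1,3-dioxolan-2-yl member's shifts by +5.5 kcal/mol; that takes the difference from -2.3 kcal/mol to -3.2 kcal/mol: a change of 0.9 kcal/mol.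

For this class the count runs over 46 pairs, which draw on 36 reactions: the median shift of a reaction energy is 6.6 kcal/mol in size, the median change of a difference 0.3 kcal/mol; eight in ten differences change by 1.1 kcal/mol or less; a lower member is named at B3LYP-D3(BJ)/def2-SVP in 25 pairs; at ωB97M-V/def2-TZVP that member stays lower in 20, gives way in none, and the call is too close in 5; this pair was itself counted for the class.

If a pair is a new one of this class, estimate the difference at ωB97M-V/def2-TZVP by the one at B3LYP-D3(BJ)/def2-SVP; eight times out of ten the two lie within 1.1 kcal/mol; of the 25 ranked pairs the ranking survives in 20; for a single reaction energy the median shift is 6.6 kcal/mol: at least twice a difference's 0.3 kcal/mol; the 1.1 kcal/mol reflects how the differences scatter, not how accurate either level is.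

This pair's own difference changes by 0.9 kcal/mol between the two settings, within the rule's 1.1 kcal/mol; the 1,3-dioxolan-2-yl member stays the lower member, at B3LYP-D3(BJ)/def2-SVP and at ωB97M-V/def2-TZVP.

How often such an estimate holds was counted on some computed cases of the class; for further cases it may hold less often.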